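What do people mean by "the barrier" of a reaction when one saddle point can be quoted with several different numbers?

Let us start with the bonds that have to be made and broken, read off the labelled reaction `C/[N+:10]([CH2-:7])=[CH:6]/[C:2](C)=[O:4].CCO[C:5]#[CH:3]>>CCO[C:5]1=[CH:3][CH2:7][N:10](C)[C@@H:6]1[C:2](C)=[O:4]`. Two bonds form, C6-C5 and C7-C3, and the drawing shows none breaking. C5-C3 is a triple bond on the left and a double bond on the right, and C6-N10 goes from a double bond to a single bond. As drawn, from left to right, this step is a 1,3-dipolar cycloaddition of an azomethine ylide to an alkyne. The drawn charges sit on the azomethine ylide: C7 carries the negative formal charge and N10 the positive one, with a methyl group also on N10 and an acetyl group on C6. In the alkyne, C5 carries the ethoxy group and C3 a hydrogen. So C5 ends up bonded to C6, and C3 to C7. The product has a five-membered ring. It runs N10, C6, C5, C3, C7 and back to N10. In the transition state, the carbonyl of the acetyl group is s-cis to the reacting C6-N10 double bond.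

Now the open questions. How high is the climb to the saddle point? From which starting point is it counted? How far does the number move when the method changes on the same structures? How far does it move when a continuum solvent surrounds them?

Every barrier is a difference between two energies, and each quoted number has to name its two ends and its method. One convention serves this whole answer: unless something else is named, barriers are counted from the separated molecules and given in electronic energy, in the gas phase, at ωB97M-V/def2-TZVP//B3LYP-D3(BJ)/def2-SVP. For this pair of molecules, the calculation arrives at a barrier of 5.0 kcal/mol at ωB97M-V/def2-TZVP//B3LYP-D3(BJ)/def2-SVP in the gas phase, in electronic energy, above the separated molecules.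

The count can also begin where the two molecules already lie together. From there the same saddle point stands at a barrier of 11.4 kcal/mol at ωB97M-V/def2-TZVP//B3LYP-D3(BJ)/def2-SVP in the gas phase, in electronic energy, above the complex of the two partners.

How far apart do the two zeros lie with the method used for the geometries? Counted from the complex of the two partners the barrier in electronic energy at B3LYP-D3(BJ)/def2-SVP in the gas phase is 9.0 kcal/mol higher than counted from the separated molecules. Keep basis-set superposition in mind: with a double-zeta basis, partners that sit close use each other's basis functions, so the complex and the saddle point both come out a few kcal/mol too low relative to the separated molecules.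

Now hold the structures still and exchange only the method, the next thing a quoted barrier depends on. Level after level on the same structures (the saddle point and the minima on both sides, from B3LYP-D3(BJ)/def2-SVP), the barrier in electronic energy above the separated molecules in the gas phase reads 2.0 kcal/mol at B3LYP-D3(BJ)/def2-SVP, 5.9 kcal/mol at M06-2X/def2-TZVP, 3.9 kcal/mol at PBE0-D3(BJ)/def2-TZVP, 6.1 kcal/mol at ωB97X-D/6-311+G(d,p) and 5.0 kcal/mol at ωB97M-V/def2-TZVP. Each entry can also be read as a shift against the method that produced the geometries. Taking them in turn, set against B3LYP-D3(BJ)/def2-SVP, M06-2X/def2-TZVP//B3LYP-D3(BJ)/def2-SVP raises the barrier, counted from the separated molecules, by 3.9 kcal/mol; both barriers are in electronic energy in the gas phase. Next, set against B3LYP-D3(BJ)/def2-SVP, PBE0-D3(BJ)/def2-TZVP//B3LYP-D3(BJ)/def2-SVP raises the barrier, counted from the separated molecules, by 1.9 kcal/mol; both barriers are in electronic energy in the gas phase. Lastly, set against B3LYP-D3(BJ)/def2-SVP, ωB97X-D/6-311+G(d,p)//B3LYP-D3(BJ)/def2-SVP raises the barrier, counted from the separated molecules, by 4.1 kcal/mol; both barriers are in electronic energy in the gas phase.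

The final question concerns the surroundings, and here two solvents each come with two continuum models. Beginning with the one solvent, the barrier, counted from the separated molecules, rises by 1.9 kcal/mol on the way from the gas phase into a conductor-like polarizable continuum model of toluene, at B3LYP-D3(BJ)/def2-SVP, in electronic energy. In the second model of that solvent, the barrier, counted from the separated molecules, rises by 1.4 kcal/mol on the way from the gas phase into the SMD (solvation model based on density) continuum model of toluene, at B3LYP-D3(BJ)/def2-SVP, in electronic energy. Turning to the other solvent, the barrier, counted from the separated molecules, rises by 3.4 kcal/mol on the way from the gas phase into a conductor-like polarizable continuum model of acetonitrile, at B3LYP-D3(BJ)/def2-SVP, in electronic energy. In its second model, the barrier, counted from the separated molecules, rises by 2.7 kcal/mol on the way from the gas phase into the SMD (solvation model based on density) continuum model of acetonitrile, at B3LYP-D3(BJ)/def2-SVP, in electronic energy.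

Where does the step lead once the saddle point is passed? The path ends with a -65.8 kcal/mol reaction energy at B3LYP-D3(BJ)/def2-SVP in the gas phase, in electronic energy, between the minima at the two ends of the path. The step shows a -71.0 kcal/mol reaction energy at ωB97M-V/def2-TZVP//B3LYP-D3(BJ)/def2-SVP in the gas phase, in electronic energy, between the minima at the two ends of the path.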